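`CC(C)[O:1][C:5]1(CC2CC2)[N:3]=[N:4]1`

Start with C5-N3 and C5-N4, the bonds at stake in this drawing: `CC(C)[O:1][C:5]1(CC2CC2)[N:3]=[N:4]1>>CC(C)[O:1][C:5]CC1CC1.[N:3]#[N:4]`. The step drawn here, read from left to right, is a loss of dinitrogen from a diazirine to a carbene. What do you have on the left? You have a three-membered ring of C5, N3 and N4, with a double bond between the two nitrogens. C5 is the one carbon in that ring, and it carries four bonds. What sits on C5 beyond the ring? Two groups: an isopropoxy group, attached through its oxygen O1, and a cyclopropylmethyl group, attached through its methylene carbon. N3 and N4 carry nothing besides each other and C5. Now, which bonds have to be made and which broken? C5-N3 breaks and C5-N4 breaks. No new bond joins separate atoms as drawn. N3-N4, a double bond in the ring, rises to the triple bond of free dinitrogen. And the other product? It is the carbene, and what is new in it is C5 itself: a carbon with two bonds, one to O1 and one to the methylene carbon of the cyclopropylmethyl group, with no charge drawn on it. One level throughout, B3LYP-D3(BJ)/def2-SVP, geometries and harmonic frequencies included; 298.15 K, an ideal gas at 1 atm; in this class one molecule passes through the saddle point; each barrier is taken from the reactant at its lowest located minimum. Three terms lead from the electronic barrier to the free energy of activation: zero-point energy, thermal enthalpy, and minus the temperature times the entropy, each as a change. A barrier of 26.2 kcal/mol in free energy stands beside this step's electronic barrier of 28.4 kcal/mol: the correction is -2.2 kcal/mol. -0.3 kcal/mol is the entropy term by itself: translation and nearly all rotation of the single molecule carry through to the saddle point unchanged. A median correction of -2.3 kcal/mol comes from 106 counted steps of the class; the range -3.0 kcal/mol to -1.3 kcal/mol covers four of five; the step told here lies inside that range. Expect a further step's barrier in free energy to be its electronic barrier less 2.3 kcal/mol, with a margin of 1.0 kcal/mol, as in at least four of five counted steps of the class. Here: 28.4 kcal/mol less 2.3 kcal/mol leaves 26.1 kcal/mol, against 26.2 kcal/mol computed: 0.1 kcal/mol apart, inside the margin.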